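`C/[N+:6]([CH2-:9])=[CH:5]\C#N.C[C:7]#[C:4]Br`

Draw the two ylides side by side. Each has N6 carrying a methyl group, with a methylene end, C9, on one side and C5 on the other. In the cyano member, `[CH2-:9]/[N+:6](C)=[CH:5]/C#N`, C5 bears a cyano group; in the acetyl member, `[CH2-:9]/[N+:6](C)=[CH:5]/[C:8](C)=O`, it bears an acetyl group. That group is the one change, and it sits directly on an atom that gains a bond. The partner is the same in both, `C[C:7]#[C:4]Br`, with a methyl on C7 and a bromine on C4. Two bonds form, C5-C7 and C9-C4. The product is a five-membered ring holding the nitrogen.

Before any number, the forecaster reasoned that the ylide would have to push electrons into an alkyne with only a methyl and a bromine. It reasoned that the acetyl group would take up charge better than the cyano group and would blunt that push more. The slim cyano group should also stay clear of the methyl on C7 during the approach of C5, while the acetyl group should stand nearer to it. Both effects should point the same way. The forecaster expected the cyano member to have the lower barrier and guessed a figure for the gap.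

Energies are given in electronic energy at ωB97M-V/def2-TZVP//B3LYP-D3(BJ)/def2-SVP in the gas phase, unless something else is named, and a barrier is counted from the separated molecules. The blind forecast that the cyano member would have the lower barrier holds: the barrier in electronic energy above the separated molecules at ωB97M-V/def2-TZVP//B3LYP-D3(BJ)/def2-SVP in the gas phase for the cyano member, 2.4 kcal/mol, is lower than that for the acetyl member, 4.7 kcal/mol. On the size of the gap, the blind forecast of 2.0 kcal/mol for the gap by which the cyano member would lie below the other, both barriers taken in electronic energy above the separated molecules at ωB97M-V/def2-TZVP//B3LYP-D3(BJ)/def2-SVP in the gas phase, came out 0.3 kcal/mol too small, which counts as a hit. With acetyl on C5 in place of cyano, the barrier in electronic energy above the separated molecules at ωB97M-V/def2-TZVP//B3LYP-D3(BJ)/def2-SVP in the gas phase of the acetyl member lies 2.3 kcal/mol above that of the cyano member.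

Now to the two transition states, one bond at a time. The changed group sits on C5. The bond to look at now is C5-C7, the new bond at that carbon. In the optimised structures, C5-C7 at the transition state of the cyano member, 2.62 Å, is shorter than that bond at the transition state of the acetyl member, 2.66 Å. Across the ring being made, the methylene end meets the bromine-bearing carbon, and C9-C4 at the transition state of the acetyl member, 2.31 Å, is shorter than that bond at the transition state of the cyano member, 2.39 Å.

Bond progress needs a yardstick, and here bond orders are Wiberg bond orders in the IAO basis, at B3LYP-D3(BJ)/def2-SVP. On that yardstick, the mean share of their change in bond order that the two forming bonds have made at the transition state of the cyano member, 19%, and that at the transition state of the acetyl member, 21%, are about the same. The transition state is early in both members. How evenly do the two new bonds come along? In the calculation, the synchronicity at the transition state of the acetyl member, 0.78, is smaller than that at the transition state of the cyano member, 0.85.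

The step ends at the two ring products, `CC1=C(Br)CN(C)[C@H]1C#N` and `CC(=O)[C@@H]1C(C)=C(Br)CN1C`. For the whole step, the reaction energy in electronic energy between the separate, relaxed molecules of the two sides at ωB97M-V/def2-TZVP//B3LYP-D3(BJ)/def2-SVP in the gas phase for the acetyl member, -81.9 kcal/mol, is higher than that for the cyano member, -83.6 kcal/mol. As a cross-check on the barriers, the barrier in electronic energy above the separated molecules at B3LYP-D3(BJ)/def2-SVP in the gas phase for the cyano member, -0.4 kcal/mol, is lower than that for the acetyl member, 1.3 kcal/mol.

Does the C9-C4 distance at the transition state go along with the barrier in this pair?

In this pair the lower barrier in electronic energy above the separated molecules at ωB97M-V/def2-TZVP//B3LYP-D3(BJ)/def2-SVP in the gas phase goes with the longer C9-C4 distance at the transition state.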